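`O=[C:7]([CH3:2])[CH2:8][CH:6]=[O:5]`

Which bonds have to be made and broken? Look for O5-H2, C2-H2 and C7-C8 in `O=[C:7]([CH3:2])[CH2:8][CH:6]=[O:5]>>O=[C:7]=[CH2:2].[OH:5][CH:6]=[CH2:8]`. A hydrogen-oxygen bond forms, a carbon-carbon bond breaks, a carbon-hydrogen bond breaks, two carbon-carbon single bonds become double bonds and a carbon-oxygen double bond becomes a single bond: this step and the other members of its class, steps that start from one molecule, taken from two public data sets and computed anew, share this pattern of bonds. For the class it counts which bonds change and which of them share an atom, nothing else in the molecule; no member has more than 10 non-hydrogen atoms.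

What do you have at the start? The molecule `[CH3:2][C:7](=O)[CH2:8][CH:6]=[O:5]` is an open chain of four carbons with a ketone group and an aldehyde group, and one methylene, C8, stands between the two carbonyl carbons. Where do the reacting atoms sit? C2 is the methyl carbon of the ketone end and carries H2 among its three hydrogens. C7 is the ketone carbon, with its own oxygen and bonds to C2 and C8. C6 is the aldehyde carbon, bearing one hydrogen, and O5 is the aldehyde oxygen, which has no hydrogen in the reactant. What has to happen? H2 has to pass from C2 to O5: C2-H2 breaks and O5-H2 forms. C7-C8 breaks as well, and the chain is cut into two molecules. At the saddle point the reacting atoms form a ring of six atoms. What do you get? C2-C7 rises to a double bond, giving the ketene `[CH2:2]=[C:7]=O`, in which C7 bears two double bonds, one to C2 and one to its oxygen. C8-C6 rises to a double bond and C6-O5 drops to a single bond, giving the vinyl alcohol `[CH2:8]=[CH:6][OH:5]`, in which O5 now bears the former H2.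

Both barriers are electronic energies in the gas phase, counted from the minimum at the reactant end of the path, on geometries from B3LYP-D3(BJ)/def2-SVP. -0.8 kcal/mol: by so much this step's barrier moves from B3LYP/def2-SVP, 51.9 kcal/mol, to B3LYP-D3(BJ)/def2-SVP, 51.1 kcal/mol. Of its class 32 steps are computed alike: for them that move has a median of -0.8 kcal/mol, and eight of ten lie between -1.2 kcal/mol and -0.2 kcal/mol: this step lies inside that span. To estimate the barrier at B3LYP-D3(BJ)/def2-SVP of a next step computed alike, take its barrier at B3LYP/def2-SVP, add the median of the class and keep 0.6 kcal/mol as allowance; eight of ten or more of the counted steps lay inside. If nothing is added, this step's barrier at B3LYP/def2-SVP is 0.8 kcal/mol off the one at B3LYP-D3(BJ)/def2-SVP; the class's median added gives a sum of 51.1 kcal/mol, 0.0 kcal/mol away: within the allowance. This step is one of the 32 steps counted.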